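`CC(C)(O)C(O)/[NH+:9]=[C-:2]/C.[CH4:8]`

Three bonds are at stake here: C2-H8 and C2-C8 have to be made and C8-H8 has to be broken, all in this one step: `CC(C)(O)C(O)/[NH+:9]=[C-:2]/C.[CH4:8]>>CC(C)(O)C(O)[NH:9][CH:2](C)[CH3:8]`. The steps of its class are taken from two public data sets and computed anew: those in which the same pattern of bonds between the same elements forms, breaks and changes in order.

Start with what goes into the pot, atom by atom. The first molecule, `C/[C-:2]=[NH+:9]/C(O)C(C)(C)O`, is an open chain. Its reacting carbon, C2, is drawn with a formal negative charge and has just two neighbours: a methyl group and N9, joined to it by a double bond. N9 is drawn with a formal positive charge, so the molecule as a whole is neutral. Beyond C2, N9 carries one hydrogen and a carbon that bears a hydroxyl group and a hydrogen. That carbon is joined in turn to a carbon bearing a second hydroxyl group and two methyl groups. The second molecule, `[CH4:8]`, is methane: C8 is its carbon and H8 is one of its four hydrogens.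

Now the changes. C8-H8 breaks, and both of its atoms end up on C2, the one carbon that takes on new bonds: C2-H8 forms and C2-C8 forms. In the same step C2-N9 drops to a single bond. At the saddle point C2, H8 and C8 form a ring of three atoms, and C2-N9 lies outside that ring. The product is `C[CH:2]([CH3:8])[NH:9]C(O)C(C)(C)O`: C2 now bears the former H8 and a second methyl group, built from C8, which makes an isopropyl group on N9, and both formal charges are gone.

Barriers from the separated molecules, in electronic energy, in the gas phase, on geometries optimised at B3LYP-D3(BJ)/def2-SVP. 38.5 kcal/mol at M06-2X/def2-TZVP, 39.3 kcal/mol at ωB97M-V/def2-TZVP: this step's barrier moves by +0.8 kcal/mol between the two. The 48 steps of its class computed alike show +1.0 kcal/mol in the median for that change, eight of ten between +0.1 kcal/mol and +1.9 kcal/mol: this step lies inside that span. In eight of ten or more of these steps the class's median, added to the barrier at M06-2X/def2-TZVP, gave the barrier at ωB97M-V/def2-TZVP to within 0.9 kcal/mol: on a next step of the class computed alike allow for that much. This step's own sum, 39.5 kcal/mol, misses its barrier at ωB97M-V/def2-TZVP by 0.2 kcal/mol: within the allowance; with nothing added the two barriers lie 0.8 kcal/mol apart; this step is one of the 48 steps counted.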